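The forecaster's first look went to one drawing, and its first thought to what has to travel in it: `C1CC1[NH2+:6][BH3-:1].COC(OC)[CH:9]=[O:5]>>C1CC1[NH:6][BH2:1].COC(OC)[CH2:9][OH:5]`. The step drawn here, read from left to right, is a transfer of two hydrogens from an amine borane to a carbonyl group. Partner A is `[BH3-:1][NH2+:6]C1CC1`, which bears B1, H6, N6 and H1, and partner B is `COC([CH:9]=[O:5])OC`, which bears O5 and C9. What can be read off the drawing alone? H6 sits on N6 and H1 sits on B1. In partner A, N6 carries a formal positive charge and B1 a formal negative one, and N6 also bears the cyclopropyl group. In partner B, C9 stands next to a carbon with two methoxy groups. H6-O5 and H1-C9 form, while H6-N6 and B1-H1 break, and C9-O5 drops to a single bond.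

What has to be settled next? How high is the barrier, where do the hydrogens stand at the saddle point, and how far along the path does that saddle point lie? The forecaster reasoned that new boron-nitrogen double bonding would stabilise the product pair once both hydrogens had left. The step should then run clearly downhill. The forecaster argued that the oxygen would turn strongly basic only once C9 had begun to accept the hydride. The forecaster pictured H6 still attached to N6 at the saddle point, with a long contact to O5 still forming. The forecaster concluded from these two contacts that the transition state would be early. The forecaster reasoned that the two methoxy groups would make C9 more electrophilic and hold the barrier down.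

Each of those claims needs its test, and the geometry comes first. Where does H6 stand? The optimised reactant has H6-N6 at 1.03 Å at the reactant end of the path, and the saddle point has H6-N6 at 1.11 Å at the transition state. The forecast of 1.07 Å for H6-N6 proved 0.04 Å too short, which counts as a hit. And on the oxygen side? The alcohol at the close of the path has H6-O5 at 0.97 Å at the product end of the path, and the saddle point has H6-O5 at 1.43 Å at the transition state. The forecast of 1.75 Å for H6-O5 proved 0.32 Å too long. The other hydrogen needs the same scrutiny. The reactant has B1-H1 at 1.22 Å at the reactant end of the path, and the saddle point has B1-H1 at 1.36 Å at the transition state and H1-C9 at 1.41 Å.

Distances are one yardstick, and a second one is worth having. Charges are IAO charges and bond orders are Wiberg bond orders in the IAO basis, at B3LYP-D3(BJ)/def2-SVP. What does it report for the hydrogen on nitrogen? H6-O5 has covered 23% of the way to its product bond order at the transition state, and H6-N6 has covered 23% of the way to its product bond order. For the hydrogen on boron, H1-C9 has covered 43% of the way to its product bond order, and B1-H1 has covered 46% of the way to its product bond order. Over the whole set, the four forming and breaking bonds have made 34% of their change in bond order on average. The blind forecast that the transition state would be early holds: the transition state is early. How does the path run between its ends? Along the path the bonds change in one stage, and along the path H6-O5 and H6-N6 change together.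

Has charge crossed between the molecules by then? Partner A has given up 0.27 e of charge at the transition state, and partner B has taken up 0.27 e of charge at the transition state.

Energies are the last thing to check. Unless something else is named, barriers are counted from the separated molecules and given in electronic energy, in the gas phase, at ωB97X-D/def2-TZVP//B3LYP-D3(BJ)/def2-SVP. How do the two sides of the drawing compare? The calculation gives a reaction energy that comes to -27.6 kcal/mol between the separate, relaxed molecules of the two sides, in electronic energy at ωB97X-D/def2-TZVP//B3LYP-D3(BJ)/def2-SVP in the gas phase. What does it cost to bend each molecule into its saddle-point shape? The electronic distortion energy of partner B at B3LYP-D3(BJ)/def2-SVP in the gas phase, 13.5 kcal/mol, is smaller than that of partner A, 16.4 kcal/mol. Opposite that cost stands an electronic interaction energy of -37.7 kcal/mol between the two distorted partners at the transition state at B3LYP-D3(BJ)/def2-SVP in the gas phase. And the frontier orbitals? The gap from the HOMO of partner B to the LUMO of partner A at B3LYP-D3(BJ)/def2-SVP, 7.6 eV, is larger than the gap from the HOMO of partner A to the LUMO of partner B at B3LYP-D3(BJ)/def2-SVP, 6.2 eV.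

That leaves the height itself, which has two starting points to check. From the first, the calculation arrives at a barrier that comes to 11.6 kcal/mol above the complex of the two partners, in electronic energy at ωB97X-D/def2-TZVP//B3LYP-D3(BJ)/def2-SVP in the gas phase. The second count yields a barrier that comes to -0.2 kcal/mol above the separated molecules, in electronic energy at ωB97X-D/def2-TZVP//B3LYP-D3(BJ)/def2-SVP in the gas phase. The blind forecast of 16.0 kcal/mol for the barrier in electronic energy above the separated molecules at ωB97X-D/def2-TZVP//B3LYP-D3(BJ)/def2-SVP in the gas phase proved 16.2 kcal/mol too high. Counted from the separated molecules this barrier is negative: the two first bind to a complex 11.8 kcal/mol below them, and the saddle point still lies below where they started.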